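The opening thought on seeing `C=[C:2](C)[NH:6][CH2:9][N:3](C)C>>[NH:6]=[CH2:9].C=[C:2](C)[N:3](C)C` goes to the four atoms that change partners: N3, C2, N6 and C9. The forecaster pictured a rearrangement through a ring of these four atoms. N3 should leave C9 and attach to C2, while N6 should let go of C2 and close a double bond to C9.

How hard should that be? The forecaster judged such four-centre shifts to be poorly stabilised. It reasoned that C2 would be a poor electrophile as the carbon of an enamine. It reasoned that the two nitrogens on C9 would weaken the N3-C9 bond somewhat. It argued that the incipient imine double bond would compensate for the departure of N6. The forecaster expected a barrier in the range typical of thermal four-centre shifts.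

Where should the saddle point lie? The forecaster reasoned that one enamine and one aminal carbon-nitrogen bond would be traded for another enamine and an imine double bond. The two ends of the path should then lie close in energy. The transition state should therefore sit about midway. The forecaster expected C2-N6 and N3-C2 to be long and of similar length at that point, with the breaking bond slightly shorter than the forming one.

Now the calculation, starting with the height of the pass. Barriers are counted from the minimum at the reactant end of the path; unless something else is named they are given in electronic energy, in the gas phase, at ωB97M-V/def2-TZVP//B3LYP-D3(BJ)/def2-SVP. The height itself comes next. Keeping the structures of the saddle point and of the minima on both sides as B3LYP-D3(BJ)/def2-SVP gave them, the barrier in electronic energy above the minimum at the reactant end of the path in the gas phase is 77.5 kcal/mol at B3LYP-D3(BJ)/def2-SVP, 74.1 kcal/mol at M06-2X/def2-TZVP and 73.5 kcal/mol at ωB97M-V/def2-TZVP. The blind forecast of 42.0 kcal/mol for the barrier in electronic energy above the minimum at the reactant end of the path at ωB97M-V/def2-TZVP//B3LYP-D3(BJ)/def2-SVP in the gas phase lies 31.5 kcal/mol under the calculated value. The whole change comes to a reaction energy of 17.4 kcal/mol in electronic energy between the minima at the two ends of the path at ωB97M-V/def2-TZVP//B3LYP-D3(BJ)/def2-SVP in the gas phase. At this level the two ends lie further apart in energy than the forecaster expected, with the product end higher.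

What do the distances look like on the way up? The path begins with a C2-N6 distance of 1.40 Å at the reactant end of the path and an N3-C9 distance of 1.46 Å. The forming bond is the one to look at now. The optimised structure has an N3-C2 distance of 1.64 Å at the transition state. The forecast of 2.05 Å for N3-C2 is 0.41 Å longer than the calculated value. Turning to the bond that breaks, the calculation has a C2-N6 distance of 1.98 Å. The forecast of 1.95 Å for C2-N6 is 0.03 Å shorter than the calculated value and counts as a hit. The remaining bond is N3-C9, and N3-C9 at the transition state, 1.53 Å, is shorter than C2-N6, 1.98 Å.

What remains is the look of the transition state. By bond order is meant the Wiberg bond order in the IAO basis, by charge the IAO charge, at B3LYP-D3(BJ)/def2-SVP. The path runs in one stage. At C2 the calculation finds a bond order of 0.75 for N3-C2 at the transition state and a bond order of 0.44 for C2-N6. At C9 the two bonds carry a bond order of 0.87 for N3-C9 and a bond order of 1.11 for C9-N6.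

The charges on the two nitrogens belong to the same question. The path carries N3 with a charge of -0.25 e at the reactant end of the path and then N3 with a charge of 0.01 e at the transition state. The nitrogen of the secondary amino group shows N6 with a charge of -0.34 e at the reactant end of the path and then N6 with a charge of -0.64 e at the transition state.

How far the bonds have come settles the last question. N3-C2 has covered 65% of the way to its product bond order, and C2-N6 has covered 61% of the way to its product bond order. N3-C9 has covered 11% of the way to its product bond order. Along the path C2-N6 changes before N3-C9, and along the path N3-C2 changes before N3-C9. On average the three forming and breaking bonds stand at 46% of their change in bond order at the transition state, with a synchronicity of 0.62 at the transition state. The blind forecast that the transition state would be central holds: the transition state is central.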